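The bonds to be made and broken can all be read from the labels of this reaction: `COC(=O)[N-:7][N+:8](C)=[CH2:9].Fc1ccccc1[C:1]#[CH:6]>>COC(=O)[N:7]1[N:8](C)[CH2:9][C:1](c2ccccc2F)=[CH:6]1`. The step drawn here, read from left to right, is a 1,3-dipolar cycloaddition of an azomethine imine to an alkyne. Two bonds have to be made, C9-C1 and N7-C6, and none is drawn as breaking. The azomethine imine is an open chain of three heavy atoms, N7, N8 and C9. N7 carries the formal negative charge and a methoxycarbonyl group. N8 carries the formal positive charge and a methyl group, and it is double-bonded to C9, a methylene end. The alkyne is terminal: C6 carries a hydrogen, and C1 carries a benzene ring. The fluorine stands on the ring position next to the carbon that holds C1. The methylene end C9 bonds to C1, the alkyne carbon with the fluorophenyl group, and N7 bonds to C6, the alkyne carbon with the hydrogen. C9-N8 drops to a single bond, and C1-C6 drops to a double bond. The product is a five-membered ring made of N7, N8, C9, C1 and C6, with no formal charge on either nitrogen. In that ring C1 has three carbon neighbours: C9, C6 and the fluorophenyl ring carbon. C6 has N7, C1 and its hydrogen. Barriers are told in electronic energy, at B3LYP-D3(BJ)/def2-SVP; every structure stays as optimised in the gas phase; a solvent model changes the energy alone; the zero of every barrier is the separated molecules. This step's barrier stands at 3.7 kcal/mol in the gas phase and at 6.0 kcal/mol in a conductor-like polarizable continuum model of toluene, a shift of +2.3 kcal/mol with the change of medium. Taking the 187 counted steps of the class together, the median shift of the barrier is +1.7 kcal/mol; eight of ten lie between +1.0 kcal/mol and +3.0 kcal/mol; this step belongs to those counted and lies within that span. Where a further step of this class comes in, add 1.7 kcal/mol to the value in the gas phase, and the result estimates that step's barrier in the conductor-like model of toluene; the margin on that is 1.3 kcal/mol, the farthest that the span runs from its median; the margin is as wide as the shift scatters in the class and says nothing of a model's accuracy; the margin of this class is larger than half of its median shift (1.3 kcal/mol against 1.7 kcal/mol): in eight of ten counted steps the barrier shifts the same way, by +1.0 kcal/mol at one end and +3.0 kcal/mol at the other. For the step at hand, 3.7 kcal/mol plus 1.7 kcal/mol gives 5.4 kcal/mol, and the calculation in the conductor-like model of toluene has 6.0 kcal/mol; the two lie 0.6 kcal/mol apart, inside the margin; without the 1.7 kcal/mol of the rule the gap is 2.3 kcal/mol.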